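Picture somebody who has only the drawn structures of `C[CH:6]([O:1][NH2:9])[C:8](N)=O>>[H]/[N:9]=[O+:1]/[CH-:6]C.N[CH:8]=O` and no program. The forecaster thought at once of a fragmentation in which a hydrogen would hop across a small ring. You can read the frame of that thought off the drawing yourself. The starting molecule `C[CH:6]([O:1][NH2:9])[C:8](N)=O` carries on C6 a methyl group, the oxygen O1 and the amide carbon C8. O1 is bonded to N9, and N9 bears H9. What has to happen? C6-C8 breaks, N9-H9 breaks, and C8-H9 forms. The pieces that leave are `[H]/[N:9]=[O+:1]/[CH-:6]C`, drawn with a negative formal charge on C6 and a positive one on O1, and `NC=O`. How many atoms take part in the ring? Five of them.

Now the reasoning toward the guesses. The forecaster reasoned that a ring of five would offer a poor angle for handing over the hydrogen. It reasoned that the charge-separated fragment would be costly, since only a methyl group stands on the carbon drawn with the negative charge. The forecaster judged the oxygen-nitrogen unit a poor bearer of positive charge. The forecaster argued that the other fragment could not pay for such a partner. It thought too that the amide nitrogen would make C8 a reluctant acceptor of the incoming hydrogen. The forecaster concluded that the barrier should be very high. It expected a transition state close to the products in its look, with the carbon-carbon bond stretched a good way and the new bond to hydrogen already developed.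

Where do you look once the calculation is at hand? Start with the geometry, bond by bond. The skeleton bond begins as C6-C8 at 1.54 Å at the reactant end of the path. At the saddle point the calculation gives C6-C8 at 2.26 Å at the transition state. On this distance: the forecast of 2.15 Å for C6-C8 came out 0.11 Å too short, which counts as a hit.

The next bond to ask about is the new one to hydrogen. The calculation places C8-H9 at 1.31 Å, and in the finished product it gives C8-H9 at 1.12 Å at the product end of the path. On this length: the blind forecast of 1.35 Å for C8-H9 at the transition state came out 0.04 Å too long, which counts as a hit.

What of the bond that gives the hydrogen up? The calculation has N9-H9 at 1.03 Å at the reactant end of the path and then N9-H9 at 1.42 Å at the transition state.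

Lengths tell you where the atoms are. How far has the bonding itself changed? A word on terms: by bond order is meant the Wiberg bond order in the IAO basis, by charge the IAO charge, at B3LYP-D3(BJ)/def2-SVP. For the skeleton bond, C6-C8 has made 69% of its change in bond order at the transition state. For the hydrogen's new bond, C8-H9 has made 60% of its change in bond order, and for its old one, N9-H9 has made 58% of its change in bond order. Over all of them, the three forming and breaking bonds have made 62% of their change in bond order on average. The calculation also gives a synchronicity of 0.94 at the transition state, and the path runs in one stage. There is a fourth bond to note, and the calculation finds C6-O1 with a bond order of 1.25 at the transition state. On the look of the saddle point: the blind forecast that the transition state would be late holds: the saddle point is late.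

Only now do you need energies, and you need a convention for them: energies are given in electronic energy at M06-2X/def2-TZVP//B3LYP-D3(BJ)/def2-SVP in the gas phase, unless something else is named, and a barrier is counted from the minimum at the reactant end of the path. Between the two ends the calculation gives a reaction energy of 52.5 kcal/mol in electronic energy between the minima at the two ends of the path at M06-2X/def2-TZVP//B3LYP-D3(BJ)/def2-SVP in the gas phase. How high is the climb? It depends somewhat on the functional you ask. With the geometry's own method the calculation gives a barrier in electronic energy above the minimum at the reactant end of the path at B3LYP-D3(BJ)/def2-SVP in the gas phase that comes to 68.4 kcal/mol. A second functional gives a barrier in electronic energy above the minimum at the reactant end of the path at ωB97M-V/def2-TZVP//B3LYP-D3(BJ)/def2-SVP in the gas phase that comes to 76.1 kcal/mol. The third gives a barrier in electronic energy above the minimum at the reactant end of the path at M06-2X/def2-TZVP//B3LYP-D3(BJ)/def2-SVP in the gas phase that comes to 77.0 kcal/mol. On this height: the blind forecast of 65.0 kcal/mol for the barrier in electronic energy above the minimum at the reactant end of the path at M06-2X/def2-TZVP//B3LYP-D3(BJ)/def2-SVP in the gas phase came out 12.0 kcal/mol too low.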